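`CCO[CH2:8][C:9][N:1](C)C`

H8-C9 has to form and H8-C8 has to break, and the drawing to read them from is `CCO[CH2:8][C:9][N:1](C)C>>CCO/[CH:8]=[CH:9]/[N:1](C)C`. The step drawn here, read from left to right, is a 1,2-shift of hydrogen in a singlet carbene.

The left-hand molecule is a short chain. At one end stands an ethoxy group, whose oxygen is joined to C8. C8 is a saturated carbon: besides that oxygen it carries two hydrogens, one of them named H8, and its fourth bond runs to C9. C9 is the carbene carbon. It has two neighbours as drawn, C8 and N1, and it carries no hydrogen. N1 is the nitrogen of a dimethylamino group: it bears two methyl groups and is joined to C9. The reacting carbons are thus neighbours, each with one atom other than carbon or hydrogen on it: oxygen on C8, nitrogen on C9.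

The hydrogen that changes carbon is H8. H8-C8 breaks and H8-C9 forms in the same step. The second hydrogen on C8 stays where it is, and so do the ethyl group on oxygen and the two methyl groups on nitrogen. C8-C9 is a single bond on the left and rises to a double bond on the right. C9-N1 is drawn as a single bond on both sides.

What is new in the product is that carbon-carbon double bond: C8 now bears the ethoxy oxygen and one hydrogen, C9 bears N1 and the former H8, and the ethoxy and dimethylamino groups are drawn on opposite sides of the double bond.

B3LYP-D3(BJ)/def2-SVP, gas phase, for energies, geometries and harmonic frequencies alike; in this class one molecule passes through the saddle point, and both barriers count from the reactant at its lowest located minimum. Zero-point energy is what a molecule's vibrations keep at absolute zero; a barrier takes in its change from starting point to saddle point. A correction of -2.7 kcal/mol leads from 27.7 kcal/mol in electronic energy to 25.0 kcal/mol with zero-point energy. 117 reactions of the class are counted: their median correction is -2.0 kcal/mol, and four of five run from -2.6 kcal/mol to -1.6 kcal/mol. A margin of 0.6 kcal/mol around the electronic barrier less 2.0 kcal/mol took in at least four in five of these reactions: keep it for a further reaction. For this reaction the median correction gives 25.7 kcal/mol, the computed barrier 25.0 kcal/mol: a gap of 0.7 kcal/mol, outside the margin.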